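`C[n:7]1[n:6][n:2][c:1](CC(F)F)[n:3]1>>C[N-:7][N+:3]#[C:1]CC(F)F.[N:6]#[N:2]`

`CCCC[c:1]1[n:2][n:6][n:7](C)[n:3]1>>CCCC[C:1]#[N+:3][N-:7]C.[N:2]#[N:6]`

The two reactions shown share their class: either one, taken from left to right as drawn, is a loss of dinitrogen from a 2-substituted tetrazole to a nitrile imine.

One swap separates the two drawings: the difluoromethyl member carries a difluoromethyl group where the propyl member carries a propyl group. Everything in these notes on atoms and bonds goes for both members, since the labels are the same. Left-hand side: one molecule, a five-membered tetrazole ring whose atoms run C1, N2, N6, N7, N3 and back to C1, with a methyl group on N7 and a methylene carbon on C1. Right-hand side: two separate molecules, the dinitrogen built from N6 and N2, and the nitrile imine, a open chain running from the methylene carbon through C1 and N3 to N7. Gone from the drawing are C1-N2 and N7-N6, so the ring is open. Note to self: no pair of atoms is newly joined. What the right-hand side has and the left-hand side has not is two triple bonds, C1-N3 and N6-N2, and two formal charges, plus on N3 and minus on N7. The changed group sits on the methylene carbon on both sides, one atom away from C1, whose bonds change.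

Lower means further towards the negative; at 1.0 kcal/mol or less apart, two reaction energies are too close to call; right-hand side less left-hand side, taken between the separate, relaxed molecules of the two sides: that is either member's reaction energy; gas phase and electronic energy are common to the four reaction energies; structures are not part of the comparison: reactants and products are those optimised at B3LYP-D3(BJ)/def2-SVP for both levels.

At B3LYP-D3(BJ)/def2-SVP the reaction energy of the difluoromethyl member is 28.5 kcal/mol and that of the propyl member 27.4 kcal/mol; the difference comes to 1.1 kcal/mol, and the lower value belongs to the propyl member.

The reaction energies at ωB97M-V/def2-TZVP are 28.7 kcal/mol (the difluoromethyl member) and 28.0 kcal/mol (the propyl member): a difference of 0.7 kcal/mol, too close to call.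

The difference, the propyl member's reaction energy less the difluoromethyl member's, is itself a reaction energy: that of a formal exchange, the propyl member's reaction run forwards and the difluoromethyl member's run backwards.

Putting ωB97M-V/def2-TZVP in place of B3LYP-D3(BJ)/def2-SVP shifts the difluoromethyl member's reaction energy by +0.2 kcal/mol and the propyl member's by +0.6 kcal/mol; the difference reads -1.1 kcal/mol at B3LYP-D3(BJ)/def2-SVP and -0.7 kcal/mol at ωB97M-V/def2-TZVP and so changes by 0.4 kcal/mol.

From 46 reactions of this class 46 pairs were formed and counted: by size, reaction energies shift by 0.7 kcal/mol in the median and differences change by 0.6 kcal/mol; eight in ten differences change by no more than 1.1 kcal/mol; of 29 pairs with a lower member at B3LYP-D3(BJ)/def2-SVP, that member is still the lower at ωB97M-V/def2-TZVP in 23, the other one in none, and the call is too close in 6; this pair is one of the pairs counted for the class.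

For a pair of the class that was not counted, the difference at B3LYP-D3(BJ)/def2-SVP serves as the estimate at ωB97M-V/def2-TZVP, to within 1.1 kcal/mol eight times out of ten; of the 29 ranked pairs the ranking survives in 23; for a single reaction energy the median shift is 0.7 kcal/mol: above a difference's 0.6 kcal/mol, yet under twice that; the counts compare one setting with the other and give no verdict on either level.

The rule, applied to this pair, misses by 0.4 kcal/mol, within the 1.1 kcal/mol allowed; at B3LYP-D3(BJ)/def2-SVP the lower reaction energy belongs to the propyl member; at ωB97M-V/def2-TZVP the call is too close.

How often such an estimate holds was counted on some computed cases of the class; for further cases it may hold less often.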